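As drawn, the reactant `C=C/[C:3](O)=[CH:4]\[OH:5]` carries two hydroxyl groups on neighbouring carbons of one double bond. C3 bears a hydroxyl group and a vinyl group. C4 bears the hydroxyl oxygen O5 and the hydrogen H4. In the product `[H]/[O+:5]=[C-:4]\[CH:3](O)C=C` the former H4 sits on C3, which is now a saturated carbon with four substituents, and C4 is left with two neighbours only, drawn with a formal negative charge next to a formally positive O5. Two bonds to hydrogen are therefore at stake: C3-H4 forms and C4-H4 breaks. In the drawn structures C3-C4 drops to a single bond and C4-O5 rises to a double bond. The reacting atoms C3, C4 and H4 close a ring of three atoms at the transition state.

What would one expect from these structures alone? The forecaster reasoned that the reactant holds a complete double bond conjugated with the vinyl group, and that the product would keep only a partial compensation from the oxygen next to the divalent carbon. It reasoned that the step should therefore be strongly uphill. The forecaster argued that the hydrogen would have to pass through a tight three-centre bridge while the double bond is taken apart, so the barrier was expected to be high. Since the product was thought to lie so high, the transition state was expected to be late. The forecaster pictured C4-H4 as already stretched while C3-H4 would still be forming, so that the change in C4-H4 was expected to come before that in C3-H4. The forecaster held that the shift would nonetheless pass through one saddle point with no hidden second event.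

Two conventions are needed to follow the path. For the energies, barriers are counted from the minimum at the reactant end of the path; unless something else is named they are given in electronic energy, in the gas phase, at B3LYP-D3(BJ)/def2-SVP. For the bonds, by bond order is meant the Wiberg bond order in the IAO basis, by charge the IAO charge.

On the reactant side of the summit the thing to look at is where H4 stands between its two carbons: 27% into the stretch of the path in which the bonds change, the electronic energy at B3LYP-D3(BJ)/def2-SVP in the gas phase stands at 59.8 kcal/mol above the minimum at the reactant end of the path; C3-H4 is 1.55 Å long (bond order 0.21), C4-H4 is 1.22 Å long (0.69). The summit itself is the next question. The calculation gives a barrier of 65.4 kcal/mol in electronic energy above the minimum at the reactant end of the path at B3LYP-D3(BJ)/def2-SVP in the gas phase. On the same geometries the second treatment gives a barrier of 60.9 kcal/mol in electronic energy above the minimum at the reactant end of the path at ωB97M-V/def2-TZVP//B3LYP-D3(BJ)/def2-SVP in the gas phase. On the height, the blind forecast of 68.0 kcal/mol for the barrier in electronic energy above the minimum at the reactant end of the path at B3LYP-D3(BJ)/def2-SVP in the gas phase came out 2.6 kcal/mol too high.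

Where on the path does this summit stand? In the calculation, the transition state comes at 44% of the stretch of the path in which the bonds change. On the position, the blind forecast that the transition state would be late does not hold: judged by how far the bond changes have come, the transition state is central.

How do the two bonds to H4 compare along the way? According to the calculation, C4-H4 reaches half of its change at 43% of the stretch of the path in which the bonds change, and C3-H4 reaches half of its change at 46% of that stretch. At the summit, C4-H4 and C3-H4 are about equally far along at the transition state. On the sequence, the blind forecast that C4-H4 would change before C3-H4 along the path stays open: the calculation does not settle it.

Beyond the summit the same two distances are worth reading again, now with H4 on the C3 side of the bridge: 72% into the stretch of the path in which the bonds change, the electronic energy at B3LYP-D3(BJ)/def2-SVP in the gas phase stands at 58.1 kcal/mol above the minimum at the reactant end of the path; C3-H4 is 1.17 Å long (bond order 0.72), C4-H4 is 1.61 Å long (0.16). There remains the question whether the bond changes come as one event or as several, and on this the blind forecast that the path would run in one stage holds: along the path the bonds change in one stage.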